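Read from the structures as drawn, the step is `[CH:3]#[N+:1][CH2-:7].C[C:9](C(F)(F)F)=[CH2:2]>>C[C@:9]1(C(F)(F)F)[CH2:7][N:1]=[CH:3][CH2:2]1`. As drawn, from left to right, this step is a 1,3-dipolar cycloaddition of a nitrile ylide to an alkene. The nitrile ylide is a chain of three atoms, two carbons with a nitrogen between them. Its end C3 bears one hydrogen and is triply bonded to N1, which carries the formal positive charge. Its other end, C7, is a methylene carbon with the formal negative charge, singly bonded to N1. Neither end bears any substituent beyond hydrogen. In the alkene the two ends of the double bond are unlike. C2 is a methylene terminus with two hydrogens. C9 bears a methyl group and a trifluoromethyl group, and it has no hydrogen. Each partner thus has two distinct ends, and the drawn product records one particular pairing of them. Two bonds form in this step, and both are carbon-carbon bonds. C3-C2 joins the hydrogen-bearing end of the ylide to the methylene end of the alkene. C7-C9 joins the methylene end of the ylide to the substituted carbon of the alkene. C2-C9 drops to a single bond. New in the product is a five-membered ring holding one nitrogen, and the formal charges are gone. N1 is now doubly bonded to C3, which has C2 as its new neighbour, and C9 is a stereocentre, drawn in one configuration, with its methyl and trifluoromethyl groups and two ring bonds. Geometries from B3LYP-D3(BJ)/def2-SVP; on them electronic energies in the gas phase, barriers from the separated molecules. The barrier of this step: 8.6 kcal/mol at B3LYP/def2-SVP; 2.0 kcal/mol at B3LYP-D3(BJ)/def2-SVP; the move, -6.6 kcal/mol. The class's own record, 102 steps computed alike: a median move of -7.1 kcal/mol, eight of ten from -8.1 kcal/mol to -6.3 kcal/mol: this step lies inside that span. A next step of this class computed alike: its barrier at B3LYP/def2-SVP plus the class's median, give or take 1.0 kcal/mol, is what to expect at B3LYP-D3(BJ)/def2-SVP: it held in eight of ten or more of these steps. For this step the sum is 1.5 kcal/mol and the barrier at B3LYP-D3(BJ)/def2-SVP 2.0 kcal/mol: 0.5 kcal/mol apart, within the allowance.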